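At the reactant end of the path stand two partners, `C[CH-:6]/[NH+:8]=[CH:5]/O` and ethane, `C[CH3:2]`. In the partner that holds the nitrogen, C6 carries a methyl group and a formal negative charge. It is bonded to N8, which carries a formal positive charge and one hydrogen and is doubly bonded to C5. C5 in turn carries a hydroxyl group and one hydrogen. In ethane, C2 carries a methyl group, and H2 is one of the hydrogens on C2.

The product as drawn is `C[CH:6]([NH:8][CH2:5]O)[CH2:2]C`, and it has no formal charges. C6 now carries its methyl group, one hydrogen, N8 and C2. C2 has become a methylene carbon between C6 and its methyl group. C5 holds the hydroxyl group and two hydrogens, one of them the former H2, and N8 links C6 to C5.

Reading the two ends against each other: C6-C2 forms, C5-H2 forms, and C2-H2 breaks. The carbon and the hydrogen of one bond of ethane thus end up on two atoms of the other partner, C6 and C5, which are separated by N8.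

What the drawn structures leave open is the path between them, and the discussion stays with the calculated path of this one step. Where along it does the transition state lie, and how high is it? Do the bonds change together or one after the other? Of the two new bonds, which has come further at the transition state? Does the path pass through an intermediate, or does it run in one stage?

Bonds will be followed by length and by bond order, and the bond orders are of Wiberg's kind, in the IAO basis. The energies need a convention of their own: the level is B3LYP-D3(BJ)/def2-SVP in the gas phase and the energies are given in electronic energy, unless something else is named; a barrier is counted from the complex of the two partners.

The bonds to watch are C6-C2, C5-H2 and C2-H2. At 1% of the stretch of the path in which the bonds change the electronic energy at B3LYP-D3(BJ)/def2-SVP in the gas phase is 17.0 kcal/mol above the complex of the two partners, with C6-C2 at 2.85 Å (bond order 0.03), C5-H2 at 1.88 Å (0.07), C2-H2 at 1.10 Å (0.89).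

Next in view is the transition state itself. The transition state comes at 31% of the stretch of the path in which the bonds change. Judged by how far the bond changes have come, the transition state is central. The calculation finds a barrier in electronic energy above the complex of the two partners at B3LYP-D3(BJ)/def2-SVP in the gas phase that comes to 36.8 kcal/mol. Beside it stands a barrier in electronic energy above the complex of the two partners at ωB97M-V/def2-TZVP//B3LYP-D3(BJ)/def2-SVP in the gas phase that comes to 37.9 kcal/mol.

The question of sequence turns on the mark that each bond reaches along the stretch. C6-C2 is half changed at 39% of the stretch of the path in which the bonds change; C5-H2 is half changed at 30% of that stretch; C2-H2 is half changed at 30% of that stretch. Of the two new bonds, C5-H2 is further along than C6-C2 at the transition state. For the profile as a whole, the path has a single stage.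

The same bonds are worth a second look toward the close of the stretch, with the atoms C6 and C2 as the pair to watch. At 98% of the stretch of the path in which the bonds change the electronic energy at B3LYP-D3(BJ)/def2-SVP in the gas phase is 7.7 kcal/mol below the complex of the two partners, with C6-C2 at 1.98 Å (bond order 0.85), C5-H2 at 1.10 Å (0.92), C2-H2 at 2.12 Å (0.02). At 98% of that stretch the path is not yet at its end: the energy there lies 35.0 kcal/mol above the minimum at the product end of the path. The calculation gives a reaction energy of -42.7 kcal/mol in electronic energy between the minima at the two ends of the path at B3LYP-D3(BJ)/def2-SVP in the gas phase. For steps of this kind the more reliable ωB97M-V/def2-TZVP puts the reaction energy about 7 kcal/mol lower than B3LYP-D3(BJ)/def2-SVP does, which would make it about -50 kcal/mol for this step.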